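I begin with the groups that flank each moving bond. The first drawing is `[F:5][c:8]1[c:2](-[n:7]2[cH:6]nc3ccc[cH:3][c:10]23)[c:4]([F:1])c(F)c2c1sc(C(=O)c1ccccc1)c2`, compound P. A benzimidazole hangs by its nitrogen N7 from C2 of a fluorinated benzothiophene, and a benzoyl group sits far away on the thiophene ring. Next to the axis of compound P, C4 bears a fluorine, C8 bears a fluorine, C10 belongs to a fused ring and C6 bears a hydrogen. The second drawing is `Fc1[c:15]([F:11])[c:14]([c:13](c(F)c1F)F)-[c:16]1[cH:18]ccc2CCN([c:17]12)S(=O)(=O)c1ccc(OC)cc1`, compound Q. A pentafluorophenyl ring hangs from C16 of an indoline, and the indoline nitrogen carries a methoxyphenyl sulfonyl group. Of the four atoms beside the axis of compound Q, C15 bears a fluorine, C13 bears a fluorine, C17 belongs to a fused ring and C18 bears a hydrogen.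

I set the two side by side. Each axis joins a ring with fluorine on both flanks to a fused system with unlike flanks. That is the shared pattern. The differences start at the axis atoms. In compound P the axis runs from carbon to nitrogen; in compound Q it runs from carbon to carbon. C6 stands in a five-membered ring, while C18 stands in a six-membered ring. C10 carries a benzene ring with H3 on its next carbon, while C17 carries the sulfonyl nitrogen.

The step, each time, is the passage of two joined aromatic rings through one plane. I want numbers for that turn. The coordinates and energies were obtained with OrbMol v2, which is a neural network potential. I take compound P first and follow the ring angle. Before the turn the twist of one ring against the other of compound P is about 60°, at the saddle point 0°, after the turn about 60°. Which atoms meet at the top? At the transition state C10 of compound P faces C8 and C6 faces C4. At the transition state the dihedral angle C10-N7-C2-C4 of compound P comes to 180°. Next I look for the hydrogens that must slip past the fluorines. Where C10 of compound P passes C8, the nearest approach is H3···F5 at 1.93 Å. Where C6 of compound P passes C4, the nearest approach is H6···F1 at 1.91 Å. How does the frame give way? Before the turn N7-C2 of compound P is 1.41 Å, at the saddle point 1.42 Å, after the turn 1.40 Å. At the saddle point the angle N7-C2-C4 of compound P comes to 122°; it is 120° before the turn and 120° after the turn. Now the energy. The measure is gas-phase electronic energy, from the starting form. The profile gives a climb of 13.5 kcal/mol to the saddle point for compound P. A single starting conformer stands behind each barrier. The end of compound P lies at 0.0 kcal/mol against the start, which counts as level. That finishes the first molecule. The potential was fitted to ωB97M-V in def2-TZVPD.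

I turn to compound Q and follow the same angle. The twist about C14-C16 of compound Q is about 60° before the turn, 14° at the saddle and about 60° after the turn. The pairing comes next. At the transition state C15 of compound Q faces C18 and C13 faces C17. I check the labels: F11 sits on C15, H18 on C18. At the transition state, where C15 of compound Q meets C18, F11···H18 is down to 1.98 Å. I find a 20.5 kcal/mol barrier for compound Q. The end minus the start of compound Q is 0.0 kcal/mol, too little to call one the lower.

Now I set the two climbs against each other. Compound Q has the higher barrier, 7.0 kcal/mol above that of compound P. I go back to the drawings once again. These molecules differ in more than the groups beside the axis. I note a last limit. Each molecule has one computed transition state here, and more may exist.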